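`C[N+:1](=[CH2:4])[CH2-:5].CO[CH:3]=[CH2:9]`

What does exchanging the methyl group on C3 of the alkene for a methoxy group do to its reaction with the dipole `[CH2:4]=[N+:1]([CH2-:5])C`?

Both reactions keep that dipole, with its methyl group on N1, and the same drawn changes: two bonds form, C4-C9 and C5-C3, and a ring of five atoms closes through N1. For the methoxy member the reaction is `C[N+:1](=[CH2:4])[CH2-:5].CO[CH:3]=[CH2:9]>>CO[C@H:3]1[CH2:5][N:1](C)[CH2:4][CH2:9]1`, and for the methyl member it is `C[N+:1](=[CH2:4])[CH2-:5].C[CH:3]=[CH2:9]>>C[N:1]1[CH2:4][CH2:9][C@H:3](C)[CH2:5]1`. In each, C9-C3 drops to a single bond, and C4-N1 drops to a single bond as well. The alkenes differ in the group on C3 alone: methoxy in `[CH2:9]=[CH:3]OC`, methyl in `[CH2:9]=[CH:3]C`. The change therefore sits directly on an atom that takes a new bond, C5-C3, while C9 at the other end of the alkene is a bare methylene end.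

Three questions are open. What happens to the barrier? How do the two new bonds come along in each transition state? Where does each reaction end?

For the energies, unless something else is named, barriers are counted from the separated molecules and given in electronic energy, in the gas phase, at ωB97M-V/def2-TZVP//B3LYP-D3(BJ)/def2-SVP. Set side by side, from the methyl member to the methoxy member the barrier in electronic energy above the separated molecules at ωB97M-V/def2-TZVP//B3LYP-D3(BJ)/def2-SVP in the gas phase goes up by 1.8 kcal/mol, from 1.0 kcal/mol to 2.8 kcal/mol.

For the transition states, bond orders are Wiberg bond orders in the IAO basis, at B3LYP-D3(BJ)/def2-SVP. In each member the reacting atoms form a ring of five atoms there. The shape is endo in the methoxy member, with methoxy as the reference group, and endo in the methyl member, with methyl as the reference group.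

The group stands on C3. The bond to ask about next is C5-C3, and then C4-C9. How far has each come? At the transition state of the methoxy member, C4-C9 and C5-C3 are about equally far along. C5-C3 and C4-C9 are about equally far along at the transition state of the methyl member. And where on the path do these saddle points lie? The transition state is early in both members. Side by side, the two members are about the same in the mean share of their change in bond order that the two forming bonds have made, the share of its change in bond order that C4-C9 has made, the share of its change in bond order that C5-C3 has made and the synchronicity, all at the transition state.

The path ends at the ring `CO[C@@H]1CCN(C)C1` for methoxy and at `C[C@H]1CCN(C)C1` for methyl. The reaction energy in electronic energy between the separate, relaxed molecules of the two sides at ωB97M-V/def2-TZVP//B3LYP-D3(BJ)/def2-SVP in the gas phase for the methoxy member, -70.2 kcal/mol, is higher than that for the methyl member, -73.4 kcal/mol.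

Finally, the two barriers stand side by side once again: the barrier in electronic energy above the separated molecules at B3LYP-D3(BJ)/def2-SVP in the gas phase for the methyl member, -2.1 kcal/mol, is lower than that for the methoxy member, -0.8 kcal/mol.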